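At the reactant end of the path there are two separate molecules. One is the diazo compound `C[C:6](C)=[N+:1]=[N-:5]`: C6 carries two methyl groups and is double-bonded to N1, which bears the formal positive charge, and N1 is double-bonded to the terminal N5, which bears the formal negative charge. The other is the alkyne `Fc1ccc(C[C:3]#[CH:8])cc1`: C3 and C8 share a triple bond, C8 carries the hydrogen, and C3 carries a methylene group that links it to a benzene ring with fluorine on the opposite side of that ring.

The change as drawn is `C[C:6](C)=[N+:1]=[N-:5].Fc1ccc(C[C:3]#[CH:8])cc1>>C[C:6]1(C)[N:1]=[N:5][CH:8]=[C:3]1Cc1ccc(F)cc1`. As drawn, from left to right, this step is a 1,3-dipolar cycloaddition of a diazo compound to an alkyne.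

Two bonds form, C6-C3 and N5-C8, and they join the two molecules at both ends. The drawn product `C[C:6]1(C)[N:1]=[N:5][CH:8]=[C:3]1Cc1ccc(F)cc1` contains a five-membered ring. Going round it, the atoms are C6, N1, N5, C8 and C3 in turn. C6-N1 drops to a single bond. C3-C8, triple in the alkyne, is drawn double in the product. The hydrogen stays on C8, the methylene group stays on C3, and both methyl groups stay on C6, which now has four single bonds. Both formal charges are gone from the drawing.

What the drawing leaves open is where along the path the transition state lies, how far the bond changes have come there, and how high it stands. In what follows, energies are given in electronic energy at B3LYP-D3(BJ)/def2-SVP in the gas phase and a barrier is counted from the complex of the two partners, unless something else is named. As for the bonds, the bond orders are of Wiberg's kind, in the IAO basis. The path has a single stage.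

The atoms to watch are C6 and C3 on one side, N5 and C8 on the other. Once 1% of the stretch of the path in which the bonds change lies behind, the electronic energy at B3LYP-D3(BJ)/def2-SVP in the gas phase has come to 9.5 kcal/mol above the complex of the two partners; C6-C3 measures 2.71 Å (bond order 0.05), N5-C8 measures 2.58 Å (0.06).

Where does the transition state lie? The transition state is reached at 33% of the stretch of the path in which the bonds change.

How far have the bond changes come there? Judged by how far the bond changes have come at the transition state, 26% on average (under 40% early, over 60% late), the transition state is early; the per cent of the stretch says where it lies on the way, which is another measure.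

How high is the barrier? The calculation gives a barrier of 17.5 kcal/mol at B3LYP-D3(BJ)/def2-SVP in the gas phase, in electronic energy, above the complex of the two partners, and beside it stands a barrier of 19.1 kcal/mol at ωB97M-V/def2-TZVP//B3LYP-D3(BJ)/def2-SVP in the gas phase, in electronic energy, above the complex of the two partners.

Attention returns to the atom pairs of C6-C3 and N5-C8. Once 74% of the stretch of the path in which the bonds change lies behind, the electronic energy at B3LYP-D3(BJ)/def2-SVP in the gas phase has come to 12.7 kcal/mol below the complex of the two partners; C6-C3 measures 1.83 Å (bond order 0.81), N5-C8 measures 1.84 Å (0.79). From the point at 74% of that stretch the energy has 37.0 kcal/mol yet to fall to the minimum at the product end of the path. The calculation gives a reaction energy of -49.7 kcal/mol at B3LYP-D3(BJ)/def2-SVP in the gas phase, in electronic energy, between the minima at the two ends of the path.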